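The diene `C/[CH:6]=[CH:9]/[CH:8]=[CH:7]/Cl` carries a methyl group on its terminal carbon C6 and chlorine on its other terminal carbon C7, while C9 and C8 join the two ends. The aldehyde `CN(C)C(=O)C[CH:1]=[O:2]` has its carbonyl carbon C1 doubly bonded to O2 and joined to a methylene that leads on to the dimethylamide group. Each end of the diene can meet each end of the carbonyl group, and this opens a fork. Path 1 is drawn as `C/[CH:6]=[CH:9]/[CH:8]=[CH:7]/Cl.CN(C)C(=O)C[CH:1]=[O:2]>>CN(C)C(=O)C[C@H:1]1[C@@H:6](C)[CH:9]=[CH:8][C@@H:7](Cl)[O:2]1`, in which C6-C1 and C7-O2 form and the orientation is endo. Path 2 makes the same two bonds by an exo orientation and gives `C[C@@H:6]1[CH:9]=[CH:8][C@H:7](Cl)[O:2][C@H:1]1CC(=O)N(C)C`. Paths 3 and 4 turn the diene round: C7-C1 and C6-O2 form, giving `C[C@H:6]1[CH:9]=[CH:8][C@@H:7](Cl)[C@@H:1](CC(=O)N(C)C)[O:2]1` on the endo path 3 and `C[C@@H:6]1[CH:9]=[CH:8][C@H:7](Cl)[C@@H:1](CC(=O)N(C)C)[O:2]1` on the exo path 4. The products of paths 1 and 2 hold chlorine and O2 on one carbon, C7. The products of paths 3 and 4 hold chlorine on C7, next to C1. In each drawn product C1-O2, C6-C9 and C7-C8 have dropped to single bonds, and C8-C9 has risen to a double bond. On every path the reacting atoms form a ring of six atoms at the transition state.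

The forecaster reasoned that lone-pair donation from chlorine would build electron density at C6. The forecaster expected that C1 would bond to C6 and that O2 would close onto C7. It reasoned that paths 1 and 2 should lie below paths 3 and 4. The forecaster thought that exo should lie below endo in each pair. The barriers were expected to rise in the order path 2, path 1, path 4, path 3. The level is ωB97M-V/def2-TZVP//B3LYP-D3(BJ)/def2-SVP in the gas phase, the energies are given in electronic energy and a barrier is counted from the separated molecules, unless something else is named. As to the four barriers, the blind forecast that the barriers would rise in the order path 2, path 1, path 4 and path 3 does not hold: in rising order of the barrier in electronic energy above the separated molecules at ωB97M-V/def2-TZVP//B3LYP-D3(BJ)/def2-SVP in the gas phase: path 4, 19.0 kcal/mol; path 1, 21.4 kcal/mol, and path 3, 21.8 kcal/mol, and path 2, 22.1 kcal/mol, about the same.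

The next question concerns the geometry of the four saddle points. Bond orders are Wiberg bond orders in the IAO basis and charges are IAO charges, at B3LYP-D3(BJ)/def2-SVP. The optimised structure of path 1 has C6-C1 at 1.99 Å and C7-O2 at 2.07 Å at the transition state of path 1, and at the transition state of path 1, C6-C1 is further along than C7-O2. Path 2 shows C6-C1 at 2.03 Å and C7-O2 at 2.01 Å at the transition state of path 2. Path 3 has C7-C1 at 2.03 Å and C6-O2 at 2.03 Å at the transition state of path 3. Path 4 comes to C7-C1 at 2.04 Å and C6-O2 at 2.04 Å at the transition state of path 4. On the position of these saddle points along the path, the transition state is central in all four paths.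

Now the four paths can be set against one another. Beginning with paths 1 and 4, the barrier in electronic energy above the separated molecules at ωB97M-V/def2-TZVP//B3LYP-D3(BJ)/def2-SVP in the gas phase of path 4 lies 2.4 kcal/mol below that of path 1. Path 4 is favoured over path 1, of the paths computed. Turning to path 3, the barrier in electronic energy above the separated molecules at ωB97M-V/def2-TZVP//B3LYP-D3(BJ)/def2-SVP in the gas phase of path 4 lies 2.8 kcal/mol below that of path 3. For the pair of exo paths, the barrier in electronic energy above the separated molecules at ωB97M-V/def2-TZVP//B3LYP-D3(BJ)/def2-SVP in the gas phase of path 2 lies 3.1 kcal/mol above that of path 4. The four barriers span a range of 3.1 kcal/mol between the lowest and the highest value of the barrier in electronic energy above the separated molecules at ωB97M-V/def2-TZVP//B3LYP-D3(BJ)/def2-SVP in the gas phase in the series.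

The charges on the reacting atoms give a further comparison. At the diene ends, the calculation places -0.12 e on C6 at the transition state of path 1 and -0.02 e on C7. The same two ends carry charges on the other paths as well, with -0.14 e on C6 at the transition state of path 2 and -0.01 e on C7. The reversed pairing shows -0.16 e on C7 at the transition state of path 3 and 0.04 e on C6. Its exo partner has -0.17 e on C7 at the transition state of path 4 and 0.04 e on C6. The carbonyl atoms of that structure appear with 0.16 e on C1 and -0.48 e on O2.

Now the reaction energies of the four ring closures. In rising order of the reaction energy in electronic energy between the separate, relaxed molecules of the two sides at ωB97M-V/def2-TZVP//B3LYP-D3(BJ)/def2-SVP in the gas phase: path 2, -32.7 kcal/mol; path 3, -31.5 kcal/mol; path 4, -29.7 kcal/mol, and path 1, -29.0 kcal/mol, about the same.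

The level of the geometries supplies a second set of barriers, starting with a barrier on path 1 of 14.1 kcal/mol in electronic energy above the separated molecules at B3LYP-D3(BJ)/def2-SVP in the gas phase. Beside it stands a barrier on path 2 of 15.3 kcal/mol in electronic energy above the separated molecules at B3LYP-D3(BJ)/def2-SVP in the gas phase. Next comes a barrier on path 3 of 16.2 kcal/mol in electronic energy above the separated molecules at B3LYP-D3(BJ)/def2-SVP in the gas phase. The set is completed by a barrier on path 4 of 12.4 kcal/mol in electronic energy above the separated molecules at B3LYP-D3(BJ)/def2-SVP in the gas phase.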